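Right. Two bonds have to be made in `C/[CH:9]=[N+:5](/C)[O-:3].C/[CH:1]=[CH:6]\C1OCCO1>>C[C@@H:9]1[N:5](C)[O:3][C@H:1](C)[C@@H:6]1C1OCCO1`: C9-C6 and O3-C1. No bond breaks as drawn. C9-N5 drops to a single bond. C6-C1 drops to a single bond. As drawn, from left to right, this step is a 1,3-dipolar cycloaddition of a nitrone to an alkene.

Now the atoms, one by one. C9 carries a methyl group and a hydrogen, and it is double-bonded to N5. N5 carries a second methyl group and O3. N5 has a formal plus charge and O3 a formal minus charge. That gives me a chain of three atoms: C9, N5, O3. On the other partner, C1 and C6 are joined by the double bond, and each has a hydrogen. C1 carries a methyl group. C6 carries a ring. That ring has five members, two of them oxygen, and it keeps all its bonds as drawn.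

So C9 goes to C6, and O3 goes to C1. I commit to that pairing. The new links close a ring through C9, N5, O3, C1 and C6, and the formal charges on N5 and O3 are gone on the product side. The transition state is exo, and there the reacting atoms form a ring of five atoms.

Now I walk the path, watching those two new bonds. The level is B3LYP-D3(BJ)/def2-SVP in the gas phase, the energies are given in electronic energy and a barrier is counted from the complex of the two partners, unless something else is named. The bond orders are of Wiberg's kind, in the IAO basis.

I take C9 and C6, then O3 and C1. At 3% of the stretch of the path in which the bonds change, the electronic energy at B3LYP-D3(BJ)/def2-SVP in the gas phase is 7.6 kcal/mol above the complex of the two partners, with C9-C6 at 2.82 Å (bond order 0.04), O3-C1 at 2.56 Å (0.06).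

Where does the transition state lie? The transition state lies at 51% of the stretch of the path in which the bonds change. I read the same two pairs of atoms there. At 51% of the stretch of the path in which the bonds change, the electronic energy at B3LYP-D3(BJ)/def2-SVP in the gas phase is 17.9 kcal/mol above the complex of the two partners, with C9-C6 at 2.22 Å (bond order 0.37), O3-C1 at 2.11 Å (0.35).

How high is the barrier? The calculation gives a barrier that comes to 17.9 kcal/mol in electronic energy above the complex of the two partners at B3LYP-D3(BJ)/def2-SVP in the gas phase. Beside it stands a barrier that comes to 20.3 kcal/mol in electronic energy above the complex of the two partners at ωB97M-V/def2-TZVP//B3LYP-D3(BJ)/def2-SVP in the gas phase.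

How far have the forming bonds moved at that saddle point? At the transition state the two forming bonds stand, on average, at 38% of their change in bond order; under 40% counts as early and over 60% as late, so it is early; the per cent of the stretch measures something else, the place on the way.

Which of C9-C6 and O3-C1 has come further there? At the transition state, C9-C6 and O3-C1 are about equally far along.

Do they change together or one after the other? Along the path C9-C6 and O3-C1 change together.

And how far into the stretch does each bond reach its midpoint? C9-C6 has made half of its change by 59% of the stretch of the path in which the bonds change, and O3-C1 has made half of its change by 60% of that stretch.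

I note the form of the whole path as well. Along the path the bonds change in one stage.

From the point at 51% of the stretch of the path in which the bonds change, the energy has 37.9 kcal/mol yet to fall to the minimum at the product end of the path. The whole step has a reaction energy that comes to -20.0 kcal/mol in electronic energy between the minima at the two ends of the path at B3LYP-D3(BJ)/def2-SVP in the gas phase.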